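The groups next to the metal open this case, a nickel alkyl whose chain ends in a fluorinated quinolone acid: `[Ni:2]([Cl:5])(<-[C:3]1N(C=CN1c1c(cccc1C)C)c1c(C)cccc1C)[CH2:4][CH2:1]c1c(F)cc2c(c(cn(c2c1)CCC)C(=O)O)=O>>[NiH:2]<-1(<-[CH:1](c2c(cc3c(c(C(O)=O)cn(CCC)c3c2)=O)F)=[CH2:4]1)([Cl:5])<-[C:3]1N(C=CN1c1c(C)cccc1C)c1c(cccc1C)C`. The ligands of Ni2 at the start include a dixylyl imidazolylidene carbene and chloride, and C4 of the alkyl chain is bonded to C1, which carries the quinolone ring with its fluorine, its ketone, its carboxylic acid and the propyl group on nitrogen. In kind, the step is a beta-hydride elimination at nickel. As drawn, Ni2-H1 forms, and C1-H1 breaks; C1 joins Ni2 as part of the bound alkene. Both geometries and energies rest on OrbMol v2 (a neural network potential). At the start H1 and C1 are held by Ni2 in an agostic contact, which the drawing leaves out. All three points were computed with paired spins, as a singlet.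

The forecaster had the structures, the type of step, the method and a remark on the start, but no number. The forecaster reasoned that the agostic start had already paid for much of the reorganisation, leaving only a short slide of H1 from C1 onto Ni2, and it looked for a barrier that was low though not negligible. A neutral centre carrying a donating chloride seemed less electrophilic than a cationic one, which in its view weakened the agostic contact somewhat and eased the hydride transfer. It judged that the carbene and C4 competed as strong donors across the metal, destabilising the start, and that this tension eased as the alkyl became a weaker, side-on alkene donor, while H1 took a favourable spot across from chloride. The aryl on C1 was taken to conjugate with the emerging double bond, and its electron-poor ring to improve back-donation from the metal, helping both the saddle and the product, with the xylyl flanks crowding the product only modestly. Breaking a carbon-hydrogen bond was still thought to cost more than the metal-hydride and alkene attachment returned, making the step mildly uphill. The saddle was placed fairly late, with the hydride on Ni2 almost formed but slightly stretched.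

The calculation is best taken geometry first, then energies. On Ni2, C4 lies opposite C3 at the start and the former H1 opposite Cl5 at the end; rearranged forms were not computed. In the reactant form C1-H1 comes to 1.22 Å, and Ni2-C1 is 2.10 Å in the reactant form. Ni2-C4 is 1.89 Å in the reactant form and 1.99 Å in the transition structure, and C4-C1 runs from 1.48 Å in the reactant form to 1.40 Å in the transition state and to 1.36 Å in the product form. Ni2-Cl5 runs from 2.19 Å through 2.25 Å in the transition state to 2.28 Å, and Ni2-C3 moves from 1.96 Å through 1.92 Å at the saddle to 1.87 Å. At the saddle point Ni2-H1 reads 1.44 Å; it is 1.63 Å in the reactant form and 1.43 Å in the product form; the guess of 1.50 Å for Ni2-H1 at the saddle point was 0.06 Å too long. No length is given for C1-H1 in the transition structure, where the method is less certain.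

OrbMol v2 approximates ωB97M-V/def2-TZVPD; a small network taught at this level on like steps corrected its electronic energies. Zero-point energy is not part of the electronic energies, and a hydrogen moves in this step. Barriers count from the starting form, in gas-phase electronic energy, where nothing else is named. The step passes through a saddle point 1.8 kcal/mol above the start in electronic energy. One initial conformer lies behind the barrier. The guess for the barrier in electronic energy, 8.0 kcal/mol, turned out 6.2 kcal/mol too high. The step also has 1.8 kcal/mol as the free energy of activation at 298 K and one atmosphere (low modes after Grimme). The correction enters the electronic energy only, and the thermal terms are the potential's own. The step ends 1.3 kcal/mol below its start in electronic energy, and in free energy at 298 K the end lies at -0.9 kcal/mol against the start. On end minus start in electronic energy the forecaster gave 4.0 kcal/mol, which is 5.3 kcal/mol too high. In one direction, forward or back, the barrier lies near the method's error.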